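`c1cncc([Se:9]c2cccnc2)c1.C[C:5](=[O:4])[O:1][OH:3]`

Se9-O3 and H3-O4 have to form, and O3-H3 and O3-O1 have to break, in `c1cncc([Se:9]c2cccnc2)c1.C[C:5](=[O:4])[O:1][OH:3]>>c1cncc([Se:9](c2cccnc2)=[O:3])c1.C[C:5]([OH:4])=[O:1]`. As drawn, from left to right, this step is an oxidation of a selenide to the selenoxide by a peracid. Partner A is `c1cncc([Se:9]c2cccnc2)c1`, which bears Se9, and partner B is `C[C:5](=[O:4])[O:1][OH:3]`, which bears O1, O3, O4, C5 and H3.

What surrounds the reacting atoms? Se9 carries two pyridine rings and has no bond to oxygen on the left of the arrow. O3 stands between O1 and H3 in the peroxy unit, O1 is bound to C5, and C5 also carries O4 and a methyl group. H3 has to move from O3 to O4. Across the same unit, O1-C5 rises to a double bond and C5-O4 drops to a single bond.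

Can all of this happen in one passage, or does an intermediate lie on the way? The path has a single stage.

How long are the four bonds at the top of this path? The calculation finds 2.28 Å for Se9-O3 and 1.68 Å for H3-O4 and 1.01 Å for O3-H3 and 1.80 Å for O3-O1 at the transition state.

How far has each bond come there? Charges are IAO charges and bond orders are Wiberg bond orders in the IAO basis, at B3LYP-D3(BJ)/def2-SVP. Se9-O3 has made 37% of its change in bond order at the transition state, and O3-O1 has made 45% of its change in bond order. For the two bonds to H3, H3-O4 has made 10% of its change in bond order, and O3-H3 has made 9% of its change in bond order. Along the path O3-H3 lags behind Se9-O3, and along the path H3-O4 lags behind O3-O1. Do the two bonds to H3 keep pace with each other? Along the path H3-O4 and O3-H3 change together.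

Where does the saddle point lie between the two ends? On average the four forming and breaking bonds stand at 25% of their change in bond order at the transition state, and the transition state is early.

Which partner gives electrons to the other? Among the frontier orbitals, the gap from the HOMO of partner B to the LUMO of partner A at B3LYP-D3(BJ)/def2-SVP, 6.5 eV, is larger than the gap from the HOMO of partner A to the LUMO of partner B at B3LYP-D3(BJ)/def2-SVP, 5.7 eV. In the calculation, partner A has given up 0.39 e of charge at the transition state, and partner B has taken up 0.39 e of charge at the transition state.

How high is the climb to this point? The level is M06-2X/def2-TZVP//B3LYP-D3(BJ)/def2-SVP in the gas phase and the energies are given in electronic energy with zero-point energy, unless something else is named; a barrier is counted from the separated molecules. In the calculation, with the saddle point and the minima on both sides kept as optimised at B3LYP-D3(BJ)/def2-SVP, the barrier in electronic energy with zero-point energy above the separated molecules in the gas phase comes to 3.6 kcal/mol at B3LYP-D3(BJ)/def2-SVP, 9.5 kcal/mol at PBE0-D3(BJ)/def2-TZVP, 15.9 kcal/mol at ωB97M-V/def2-TZVP, 15.8 kcal/mol at ωB97X-D/def2-TZVP and 19.5 kcal/mol at M06-2X/def2-TZVP.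

Where does the step end, once the selenium compound and the acid have parted? The calculation arrives at a reaction energy in electronic energy with zero-point energy between the separate, relaxed molecules of the two sides at M06-2X/def2-TZVP//B3LYP-D3(BJ)/def2-SVP in the gas phase that comes to -28.8 kcal/mol.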